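Let us begin where the forecaster began, with the drawing on the board: `C(CCCNC([C@H](CC(O)=O)NC(=O)c1ccc(cc1)-[c:11]1[n:3][n:4][c:9]([n:7][n:6]1)C)=O)(OC)=O.CO[CH:8]=[CH2:1]>>C(C(OC)=O)CCNC(=O)[C@@H](NC(c1ccc(cc1)[C@:11]12[CH2:1][C@H:8]([C@@:9](C)([N:7]=[N:6]2)[N:4]=[N:3]1)OC)=O)CC(O)=O`. The forecaster saw the drawings, the bonds that change, the method and what was asked, but no number. The forecaster pictured the tetrazine ring as an electron-poor diene across C11 and C9. The forecaster expected the electron-rich methyl vinyl ether to act as the dienophile.

Read left to right, the step is a cycloaddition of an alkene to a tetrazine, as far as the bicycle that still holds nitrogen.

We read the drawing together. In the reactants, C11 carries the aryl ring with its amide, C9 carries a methyl group, C8 carries the methoxy group, and C1 is the methylene end of the alkene. In the product, two new bonds stand, C11-C1 and C9-C8, the alkene bond C1-C8 has dropped to a single bond, and N6-N7 and N4-N3 are drawn as double bonds.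

Now we go slowly through the forecaster's argument. The forecaster expected one concerted event with the two new bonds forming unevenly. The forecaster reasoned that the methoxy group would push electron density onto C1. C1 would then be the nucleophilic end of the alkene and should attack C11. The forecaster judged C11 the more electrophilic ring carbon because the methyl group on C9 should donate slightly and should also hinder that site. It thought the aryl ring could conjugate with charge developing in the ring. The forecaster expected C8 to hold partial positive character stabilized by the oxygen lone pair. The approach of C8 to a carbon bearing a methyl group should delay the C9-C8 bond further. The forecaster concluded that the transition state should be clearly asynchronous, with C11-C1 the shorter of the two forming bonds.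

On the energy, the forecaster reasoned that a low-lying acceptor orbital on the tetrazine would need little distortion to engage the alkene. It thought the alkoxy donor would strengthen this interaction. It thought the methyl group would slightly weaken the acceptor. In the gas phase the forecaster expected dispersion attraction to help at the transition state. The forecaster concluded with a guess for the barrier and a guess for each of the two lengths.

We turn to the calculation.

The energies and geometries were taken from the neural network potential OrbMol v2. The potential imitates ωB97M-V with def2-TZVPD. Geometries and energies both include a correction from a small network taught on similar steps at the potential's target DFT level.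

The measure is gas-phase electronic energy, from the isolated molecules.

How high is the barrier? In the calculation the step carries an activation barrier of 15.3 kcal/mol. The blind forecast of 10.0 kcal/mol for the barrier was 5.3 kcal/mol too low. A single initial conformer stands behind the barrier.

For the two sides of the equation, we write down a reaction energy of -16.9 kcal/mol between the separated, relaxed molecules of the two sides.

How far have the bonds changed at the transition state? GFN2-xTB provided both the charges and the Wiberg bond orders. The two alkene carbons show a bond order of 1.42 for C1-C8 in the transition state. Around C11 we read a bond order of 1.19 for C11-N6 and a bond order of 1.17 for C11-N3. Around C9 we read a bond order of 1.24 for N7-C9 and a bond order of 1.23 for C9-N4. The two nitrogen-nitrogen bonds stand at a bond order of 1.54 for N6-N7 and a bond order of 1.56 for N4-N3. The two forming bonds carry a bond order of 0.41 for C11-C1 and a bond order of 0.27 for C9-C8.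

To give the board a scale for the new bonds, we note a C11-C1 separation of 1.55 Å at the product end and C9-C8 measuring 1.56 Å in the path's last minimum.

Back at the transition state, we mark C11-C1 measuring 2.00 Å at the saddle point. The forecast of 2.10 Å for C11-C1 was 0.10 Å too long. The bond at the other ring carbon shows a C9-C8 length of 2.18 Å at the saddle point. The guess of 2.45 Å for C9-C8 lay 0.27 Å too long.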